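The 4-bromophenyl member: `O=[C:9]1[CH2:1][C:7](c2ccc(Br)cc2)=[CH:5][CH2:8][O:4]1>>O=[C:9]=[O:4].Brc1ccc([C:7](=[CH2:1])[CH:5]=[CH2:8])cc1`. The hydrogen member: `O=[C:9]1[CH2:1][CH:7]=[CH:5][CH2:8][O:4]1>>O=[C:9]=[O:4].[CH2:1]=[CH:7][CH:5]=[CH2:8]`. One class holds both reactions shown: taken from left to right as drawn, either one is a retro-hetero-Diels-Alder loss of carbon dioxide from a 3,6-dihydro-2-pyranone to a diene.

Same in both: the left-hand side is one molecule, a six-membered cyclic ester, and the right-hand side is two molecules, carbon dioxide and an open-chain diene. Ring sequence on the left, starting at the carbonyl carbon: C9, C1, C7, C5, C8, O4, with O4 closing back onto C9 and the ring double bond at C7-C5. Two ring bonds are gone on the right: C1-C9 breaks and C8-O4 breaks. So C9 and O4 end up in carbon dioxide, C9 still carrying its carbonyl oxygen. O4-C9 rises to a double bond there. In the diene, C1-C7 rises to a double bond, C5-C8 rises to a double bond, and C7-C5 drops to a single bond, with C1 and C8 as its methylene ends.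

The one group that is changed stands on C7: a 4-bromophenyl group in the 4-bromophenyl member, a hydrogen in the hydrogen member. On the left, C7 is a ring carbon next to C1, the carbon that loses C1-C9. On the right, C7 is an inner carbon of the diene, bonded to C1 and C5. On both sides the group is bonded directly to C7, an atom whose bonds change; the bromine sits para on the phenyl ring, outside the labelled atoms.

The reaction energies compared are electronic ones, for the gas phase; reaction energies are ranked with their signs, the more negative being the lower, and not ranked at 1.0 kcal/mol or less apart; for both members the reaction energy is taken between the separate, relaxed molecules of the two sides, right-hand side less left-hand side; the same structures, those optimised at B3LYP-D3(BJ)/def2-SVP, are used at both levels. For the reaction energy at M06-2X/def2-TZVP the calculation returns 2.7 kcal/mol for the 4-bromophenyl member and 1.3 kcal/mol for the hydrogen member; the hydrogen member's reaction energy is the lower of the two, by 1.4 kcal/mol. At ωB97M-V/def2-TZVP the reaction energy of the 4-bromophenyl member is 2.5 kcal/mol and that of the hydrogen member 1.0 kcal/mol; the two differ by 1.5 kcal/mol, with the hydrogen member the lower. The difference, the hydrogen member's reaction energy less the 4-bromophenyl member's, is what a formal exchange would cost or give: the hydrogen member's reaction forwards together with the 4-bromophenyl member's backwards. The shifts from M06-2X/def2-TZVP to ωB97M-V/def2-TZVP are -0.2 kcal/mol (the 4-bromophenyl member) and -0.3 kcal/mol (the hydrogen member); with its sign, the difference is -1.4 kcal/mol before and -1.5 kcal/mol after the change, 0.1 kcal/mol apart. The count for this class covers 387 pairs built from 306 reactions: 0.3 kcal/mol is the median size of a difference's change, 0.3 kcal/mol that of a reaction energy's shift; in eight pairs out of ten the change is 0.6 kcal/mol or less; a lower member is named at M06-2X/def2-TZVP in 272 pairs; at ωB97M-V/def2-TZVP that member stays lower in 255, gives way in none, and the call is too close in 17; this pair is part of that count. On a further pair from this class, no correction is applied: the difference at M06-2X/def2-TZVP is taken over at ωB97M-V/def2-TZVP, and eight times out of ten that misses by 0.6 kcal/mol or less; the ranking is kept in 255 of 272 ranked pairs; single reaction energies are shifted no more than differences in this class: 0.3 kcal/mol against 0.3 kcal/mol in the median; the accuracy of either level is not what these counts test. This pair's own difference changes by 0.1 kcal/mol between the two settings, within the rule's 0.6 kcal/mol; at M06-2X/def2-TZVP as at ωB97M-V/def2-TZVP, the lower reaction energy belongs to the hydrogen member.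

How often such an estimate holds was counted on some computed cases of the class; for further cases it may hold less often.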